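`[CH2:2]=[N+:1]=[N-:6].C[C:3]([N+](=O)[O-])=[CH2:8]>>C[C@@:3]1([N+](=O)[O-])[N:6]=[N:1][CH2:2][CH2:8]1`

`[CH2:2]=[N+:1]=[N-:6].COC[C:3](C)=[CH2:8]>>COC[C@:3]1(C)[N:6]=[N:1][CH2:2][CH2:8]1`

One class holds both reactions shown: taken from left to right as drawn, either one is a 1,3-dipolar cycloaddition of a diazo compound to an alkene.

Both the nitro member and the methoxymethyl member start from the same diazo compound, whose chain runs C2, N1, N6, and in each the second molecule on the left-hand side is an alkene with C3 and C8 as its doubly bonded carbons, C8 being a methylene end. On the right-hand side of each stands one molecule, a five-membered ring of C3, N6, N1, C2 and C8. Two bonds are new there: C2-C8 forms and N6-C3 forms. C2-N1 drops to a single bond, and C8-C3 drops to a single bond. The formal charges on N1 and N6 are gone. The one changed group sits on C3, an atom whose bonds change, on both sides: in the nitro member it is a nitro group, attached through its nitrogen; in the methoxymethyl member it is a methoxymethyl group, attached through its methylene carbon. On the right-hand side, C3 is the ring carbon bonded to N6 and C8.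

Reactants and products keep the structures optimised at B3LYP-D3(BJ)/def2-SVP, where their harmonic frequencies are computed as well; reaction energies are ranked with their signs, the more negative being the lower, and not ranked at 1.0 kcal/mol or less apart; right-hand side less left-hand side, taken between the separate, relaxed molecules of the two sides: that is either member's reaction energy; only the kind of energy changes; level and medium stay B3LYP-D3(BJ)/def2-SVP and the gas phase; the zero-point-corrected energy of a molecule is its electronic energy together with what its harmonic vibrations hold at absolute zero. The nitro member's reaction energy in electronic energy amounts to -33.6 kcal/mol, the methoxymethyl member's to -36.0 kcal/mol; the two differ by 2.4 kcal/mol, with the methoxymethyl member the lower. The nitro member has a reaction energy of -28.2 kcal/mol in the zero-point-corrected energy, the methoxymethyl member one of -30.6 kcal/mol, so that the methoxymethyl member lies 2.4 kcal/mol lower. Run the methoxymethyl member's reaction forwards and the nitro member's backwards, on paper: the energy of that exchange is the methoxymethyl member's reaction energy less the nitro member's. From electronic energy to the zero-point-corrected energy, +5.4 kcal/mol is the shift of the nitro member's reaction energy and +5.4 kcal/mol that of the methoxymethyl member's; the difference is -2.4 kcal/mol both times: unchanged to the tenth. From 150 reactions of this class 132 pairs were formed and counted: by size, reaction energies shift by 5.4 kcal/mol in the median and differences change by 0.2 kcal/mol; eight in ten differences change by no more than 0.4 kcal/mol; ranking is possible in electronic energy for 92 pairs: in the zero-point-corrected energy the ranking comes out the same in 87, opposite in none, too close to call in 5; that count includes this pair. For one more pair from the class, no correction is applied: the difference in electronic energy is taken over in the zero-point-corrected energy, and eight times out of ten that misses by 0.4 kcal/mol or less; the lower member stays the lower in 87 of 92 pairs that can be ranked; the 0.2 kcal/mol of a difference compares with 5.4 kcal/mol for a reaction energy on its own: at least double; the counts compare one setting with the other and give no verdict on the harmonic treatment. In this pair the difference is the same to the tenth at both settings, within the rule's 0.4 kcal/mol; the ranking is the same both times: the methoxymethyl member lies lower in electronic energy and in the zero-point-corrected energy.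

How often such an estimate holds was counted on some computed cases of the class; for further cases it may hold less often.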